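In `C[C@@H]1[N:8]=[CH:2][O:1][CH2:5]1>>C[C@@H]1[N:8]([CH:2]=[O:1])[CH2:5]1`, a methyl group and one hydrogen sit on the ring carbon next to N8 and C5, C2 carries one hydrogen, and C5 is a methylene group within a five-membered ring that holds one nitrogen and one oxygen. This step is classed by the bonds that change in it: a carbon-nitrogen bond forms, a carbon-oxygen bond breaks, a carbon-oxygen single bond becomes a double bond and a carbon-nitrogen double bond becomes a single bond; the other members are steps that start from one molecule, taken from two public data sets and computed anew, that share this pattern. In the steps of one class the same bonds change and the same ones share an atom; the members have at most 9 non-hydrogen atoms. In the reactant, N8 is doubly bonded to C2 and singly bonded to the methyl-bearing carbon, while C2 stands between N8 and the ring oxygen O1. O1 links C2 to C5, and neither O1 nor N8 bears a hydrogen. The methylene carbon C5 changes its partner from oxygen to nitrogen: C5-O1 breaks and C5-N8 forms. In the same step, O1-C2 rises to a double bond and C2-N8 drops to a single bond. At the saddle point, C5, O1, C2 and N8 form a ring of four atoms. The product holds a new three-membered ring made of N8, C5 and the methyl-bearing carbon. N8 now bears a formyl group, in which C2 keeps its hydrogen and O1 is a carbonyl oxygen with no bond to C5. Both barriers are electronic energies in the gas phase, counted from the minimum at the reactant end of the path, on geometries from B3LYP-D3(BJ)/def2-SVP. This step's barrier is 56.7 kcal/mol at B3LYP-D3(BJ)/def2-SVP and 61.1 kcal/mol at ωB97M-V/def2-TZVP: it moves by +4.4 kcal/mol. The 50 steps of its class computed alike show +1.5 kcal/mol in the median for that change, eight of ten between +0.1 kcal/mol and +4.7 kcal/mol: this step lies inside that span. Here the allowance outweighs the class's median move, +1.5 kcal/mol; what carries over to a next step computed alike is the barrier at B3LYP-D3(BJ)/def2-SVP plus the class's median, with an allowance of 3.2 kcal/mol, as an estimate of the barrier at ωB97M-V/def2-TZVP: it held in eight of ten or more of these steps. Left as it stands, this step's 56.7 kcal/mol at B3LYP-D3(BJ)/def2-SVP lies 4.4 kcal/mol from its barrier at ωB97M-V/def2-TZVP; adding the median gives 58.2 kcal/mol and leaves 2.9 kcal/mol: within the allowance. The 50 steps counted include this step.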